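`CCC(=O)[N-:2][N+:7](C)=[CH2:6].N#CC[C:1]#[CH:4]`

How close can a forecast made from the structures alone come to this step?

Let us walk through it together. The forecaster thought at once of the propanoyl group on N2. Here is the step as drawn, with that group at the left end of the first molecule: `CCC(=O)[N-:2][N+:7](C)=[CH2:6].N#CC[C:1]#[CH:4]>>CCC(=O)[N:2]1[N:7](C)[CH2:6][C:1](CC#N)=[CH:4]1`. As drawn, from left to right, this step is a 1,3-dipolar cycloaddition of an azomethine imine to an alkyne. Partner A is `[CH2:6]=[N+:7](C)[N-:2]C(=O)CC`, which bears N2, C6 and N7, and partner B is `[CH:4]#[C:1]CC#N`, which bears C1 and C4.

Read the drawing slowly. N2 carries the negative formal charge and N7 the positive one, and N7 is double-bonded to C6. In partner B, C4 is the terminal carbon of the triple bond, and C1 bears the cyanomethyl group. The new bonds C6-C1 and N2-C4 form, so a five-membered ring closes, and C6-N7 drops to a single bond and C1-C4 to a double bond.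

The forecaster reasoned that the carbonyl of the propanoyl group would take up the negative charge of N2. It expected that delocalization to make N2 a softer nucleophile. It expected the contact from N2 to the terminal carbon C4 to be the tighter one at the saddle point, with the contact from C6 to the substituted carbon C1 a little looser. The forecaster judged that both contacts would remain remote from their final lengths. It concluded that the transition state would be central. It reasoned that the acyl group would cost partner A some reactivity and that the open terminal alkyne would ease the approach. It guessed a figure for the barrier from that balance.

Now let us turn to the calculation, one question at a time. What does the saddle point look like? The path has a single stage. Its optimised structure has C6-C1 at 2.31 Å at the transition state. The forecast of 2.25 Å for C6-C1 came out 0.06 Å too short, which counts as a hit. The other new contact is N2-C4 at 2.23 Å. The forecast of 2.20 Å for N2-C4 came out 0.03 Å too short, which counts as a hit. In the product, the ring has C6-C1 at 1.51 Å at the product end of the path and N2-C4 at 1.40 Å.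

How far have the bonds come by then? Lengths are only one measure, so we also count bond orders. By bond order is meant the Wiberg bond order in the IAO basis, by charge the IAO charge, at B3LYP-D3(BJ)/def2-SVP. The saddle point carries a bond order of 0.27 for C6-C1 at the transition state and a bond order of 0.27 for N2-C4. Alongside these it has a bond order of 1.46 for C6-N7 and a bond order of 2.55 for C1-C4. C6-C1 has made 27% of its change in bond order, and N2-C4 has made 24% of its change in bond order. On average the two forming bonds stand at 25% of their change in bond order. Between the two bonds, C6-C1 and N2-C4 are about equally far along at the transition state. As for the position of the saddle point on the path, the blind forecast that the transition state would be central does not hold: the saddle point is early.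

Does charge move between the partners on the way there? Partner A has given up 0.09 e of charge at the transition state, and partner B has taken up 0.09 e of charge at the transition state. The frontier orbitals come next. Partner A has the HOMO of partner A at -6.0 eV at B3LYP-D3(BJ)/def2-SVP and the LUMO of partner A at -1.7 eV at B3LYP-D3(BJ)/def2-SVP. Partner B has the HOMO of partner B at -8.1 eV at B3LYP-D3(BJ)/def2-SVP and the LUMO of partner B at 0.0 eV at B3LYP-D3(BJ)/def2-SVP. The gap from the HOMO of partner A to the LUMO of partner B at B3LYP-D3(BJ)/def2-SVP, 6.1 eV, is smaller than the gap from the HOMO of partner B to the LUMO of partner A at B3LYP-D3(BJ)/def2-SVP, 6.4 eV.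

Only now do we need energies. Here the level is ωB97M-V/def2-TZVP//B3LYP-D3(BJ)/def2-SVP in the gas phase, energies are told in electronic energy and a barrier is measured from the separated molecules, save where something else is named. Each partner has to pay to reach its saddle-point shape, and the electronic distortion energy of partner A at B3LYP-D3(BJ)/def2-SVP in the gas phase, 12.6 kcal/mol, is larger than that of partner B, 9.5 kcal/mol. Against that cost stands an electronic interaction energy of -15.3 kcal/mol between the two distorted partners at the transition state at B3LYP-D3(BJ)/def2-SVP in the gas phase. The 12.6 kcal/mol of electronic energy to distort partner A, the 9.5 kcal/mol of electronic energy to distort partner B and the electronic interaction energy of -15.3 kcal/mol between them add up to the barrier of 6.8 kcal/mol in electronic energy above the separated molecules at B3LYP-D3(BJ)/def2-SVP in the gas phase. Over the whole step the calculation gives a reaction energy of -66.6 kcal/mol between the separate, relaxed molecules of the two sides, in electronic energy at ωB97M-V/def2-TZVP//B3LYP-D3(BJ)/def2-SVP in the gas phase. That leaves the height of the barrier itself, told across several levels. With the saddle point and the minima on both sides kept as optimised at B3LYP-D3(BJ)/def2-SVP, the barrier in electronic energy above the separated molecules in the gas phase comes to 6.8 kcal/mol at B3LYP-D3(BJ)/def2-SVP, 15.1 kcal/mol at B3LYP/6-31G(d), 9.4 kcal/mol at M06-2X/6-31G(d), 9.6 kcal/mol at ωB97X-D/def2-SVP and 11.8 kcal/mol at ωB97M-V/def2-TZVP. The blind forecast of 16.0 kcal/mol for the barrier in electronic energy above the separated molecules at ωB97M-V/def2-TZVP//B3LYP-D3(BJ)/def2-SVP in the gas phase came out 4.2 kcal/mol too high.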